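Notes on one barrier, for later me. Two bonds have to break in `CN(C)C(=O)[C:2]1=[C:4](C(F)(F)F)[CH2:3][O:8][C:1](=O)[CH2:5]1>>CN(C)C(=O)[C:2]([C:4](C(F)(F)F)=[CH2:3])=[CH2:5].O=[C:1]=[O:8]`: C1-C5 and C3-O8. No new bond joins two atoms that were apart. The reactant ring has six members, C1, C5, C2, C4, C3 and O8, with the dimethylamide group on C2 and the trifluoromethyl group on C4. Cutting the two bonds opens that ring into two fragments, and C1 leaves with O8 and its carbonyl oxygen. As drawn, C2-C5, C3-C4 and O8-C1 each rise to a double bond, while C2-C4 drops to a single bond.

As drawn, from left to right, this step is a retro-hetero-Diels-Alder loss of carbon dioxide from a 3,6-dihydro-2-pyranone to a diene.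

What is open: how high is the saddle point, what becomes of that height as the kind of energy changes, and where does the count start?

Convention first: barriers are counted from the reactant at its lowest located minimum; unless something else is named they are given in electronic energy, in the gas phase, at ωB97M-V/def2-TZVP//B3LYP-D3(BJ)/def2-SVP. The bare electronic count comes first, and the step faces a 48.9 kcal/mol barrier in electronic energy above the reactant at its lowest located minimum at ωB97M-V/def2-TZVP//B3LYP-D3(BJ)/def2-SVP in the gas phase. Zero-point energy is the first correction, and with it the calculation has a 46.3 kcal/mol barrier in electronic energy with zero-point energy above the reactant at its lowest located minimum at ωB97M-V/def2-TZVP//B3LYP-D3(BJ)/def2-SVP in the gas phase. Enthalpy is the next rung, with a 46.4 kcal/mol barrier in enthalpy above the reactant at its lowest located minimum at ωB97M-V/def2-TZVP//B3LYP-D3(BJ)/def2-SVP in the gas phase. Free energy in its harmonic form brings a 46.6 kcal/mol barrier in free energy (harmonic, 1 atm) above the reactant at its lowest located minimum at ωB97M-V/def2-TZVP//B3LYP-D3(BJ)/def2-SVP in the gas phase. Read as a shift, with the geometry method, going from electronic energy to free energy (harmonic, 1 atm) at B3LYP-D3(BJ)/def2-SVP in the gas phase lowers the barrier, counted from the reactant at its lowest located minimum, by 2.4 kcal/mol. The low modes get their own treatment in the next count, which comes to a 46.4 kcal/mol barrier in free energy (low modes after Grimme, 1 atm) above the reactant at its lowest located minimum at ωB97M-V/def2-TZVP//B3LYP-D3(BJ)/def2-SVP in the gas phase.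

One choice remains on this ladder. A standard state fixes the concentration or pressure at which every species is taken when its free energy is counted. Moving the harmonic count to the other standard state brings a 46.6 kcal/mol barrier in free energy (harmonic, 1 M) above the reactant at its lowest located minimum at ωB97M-V/def2-TZVP//B3LYP-D3(BJ)/def2-SVP in the gas phase. The same move with the low-mode treatment brings a 46.4 kcal/mol barrier in free energy (low modes after Grimme, 1 M) above the reactant at its lowest located minimum at ωB97M-V/def2-TZVP//B3LYP-D3(BJ)/def2-SVP in the gas phase.

From where is the barrier counted? The left side of the drawing holds one molecule, so there are no two partners and no complex of them to count from. Where can the count begin beside the lowest minimum? The minimum at the reactant end of the path is a starting point of its own, and from it the calculation has a 48.9 kcal/mol barrier in electronic energy above the minimum at the reactant end of the path at ωB97M-V/def2-TZVP//B3LYP-D3(BJ)/def2-SVP in the gas phase.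

Now the far end of the step, with the diene and the carbon dioxide apart.

The step has a reaction energy of -1.5 kcal/mol in electronic energy between the minima at the two ends of the path at ωB97M-V/def2-TZVP//B3LYP-D3(BJ)/def2-SVP in the gas phase.

The geometry method gives a reaction energy of -1.8 kcal/mol in electronic energy between the minima at the two ends of the path at B3LYP-D3(BJ)/def2-SVP in the gas phase.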